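`Cc1ccc(C(C)(C)[CH:6]=[O+:8][BH3-:7])cc1`

Let us start with what is on the board. C6 carries one hydrogen and a quaternary carbon, and that quaternary carbon bears two methyl groups and a benzene ring with a methyl group at the opposite ring position. O8 is double-bonded to C6 and single-bonded to B7, and it has a formal plus charge. B7 has a formal minus charge and three hydrogens, one of which is H7. Written out, the step is `Cc1ccc(C(C)(C)[CH:6]=[O+:8][BH3-:7])cc1>>Cc1ccc(C(C)(C)[CH2:6][O:8][BH2:7])cc1`. As drawn, from left to right, this step is a hydride shift from boron to carbon in the Lewis adduct of a borane and a carbonyl compound.

Reading across, H7-C6 forms, B7-H7 breaks, and C6-O8 drops to a single bond. On the right, the formal charges on O8 and B7 are gone. We optimise the saddle point and the minima on both sides at B3LYP-D3(BJ)/def2-SVP, and every other level on our list is a single point on those geometries. How high is the barrier for carrying H7 across to C6? What number does each of the other levels put on it? And how far does each one stand from the geometry's own level?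

Energies are given in electronic energy at B3LYP-D3(BJ)/def2-SVP in the gas phase, unless something else is named, and a barrier is counted from the reactant at its lowest located minimum. The geometry's own level gives the step a barrier of 15.2 kcal/mol in electronic energy above the reactant at its lowest located minimum at B3LYP-D3(BJ)/def2-SVP in the gas phase. Now we take the single points one name at a time. The first one carries a barrier of 16.1 kcal/mol in electronic energy above the reactant at its lowest located minimum at B3LYP/def2-SVP//B3LYP-D3(BJ)/def2-SVP in the gas phase. Next on the board we write a barrier of 14.0 kcal/mol in electronic energy above the reactant at its lowest located minimum at PBE0-D3(BJ)/def2-SVP//B3LYP-D3(BJ)/def2-SVP in the gas phase. The next name comes with two basis sets, and the first of them gives a barrier of 14.7 kcal/mol in electronic energy above the reactant at its lowest located minimum at ωB97X-D/def2-SVP//B3LYP-D3(BJ)/def2-SVP in the gas phase. The second of them gives a barrier of 13.7 kcal/mol in electronic energy above the reactant at its lowest located minimum at ωB97X-D/6-311+G(d,p)//B3LYP-D3(BJ)/def2-SVP in the gas phase. The last name on our list brings a barrier of 13.6 kcal/mol in electronic energy above the reactant at its lowest located minimum at ωB97M-V/def2-TZVP//B3LYP-D3(BJ)/def2-SVP in the gas phase.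

What separates the two ends of the step? We keep the same order of names and begin with a reaction energy of -36.5 kcal/mol in electronic energy between the separate, relaxed molecules of the two sides at B3LYP-D3(BJ)/def2-SVP in the gas phase. The first single point carries a reaction energy of -34.6 kcal/mol in electronic energy between the separate, relaxed molecules of the two sides at B3LYP/def2-SVP//B3LYP-D3(BJ)/def2-SVP in the gas phase. Beneath it we write a reaction energy of -36.9 kcal/mol in electronic energy between the separate, relaxed molecules of the two sides at PBE0-D3(BJ)/def2-SVP//B3LYP-D3(BJ)/def2-SVP in the gas phase. The pair of basis sets then gives a reaction energy of -38.7 kcal/mol in electronic energy between the separate, relaxed molecules of the two sides at ωB97X-D/def2-SVP//B3LYP-D3(BJ)/def2-SVP in the gas phase. Its second member gives a reaction energy of -38.2 kcal/mol in electronic energy between the separate, relaxed molecules of the two sides at ωB97X-D/6-311+G(d,p)//B3LYP-D3(BJ)/def2-SVP in the gas phase. Closing the column is a reaction energy of -37.4 kcal/mol in electronic energy between the separate, relaxed molecules of the two sides at ωB97M-V/def2-TZVP//B3LYP-D3(BJ)/def2-SVP in the gas phase.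

Now we set each barrier against the geometry's own level, and the dispersion term comes first. At B3LYP-D3(BJ)/def2-SVP, in electronic energy, the D3(BJ) dispersion term moves the barrier, counted from the reactant at its lowest located minimum, by 0.9 kcal/mol, which counts as about the same. On the next line of the board, going from B3LYP-D3(BJ)/def2-SVP to PBE0-D3(BJ)/def2-SVP//B3LYP-D3(BJ)/def2-SVP, in electronic energy in the gas phase, lowers the barrier, counted from the reactant at its lowest located minimum, by 1.2 kcal/mol. For the first of the two basis sets, going from B3LYP-D3(BJ)/def2-SVP to ωB97X-D/def2-SVP//B3LYP-D3(BJ)/def2-SVP, in electronic energy in the gas phase, moves the barrier, counted from the reactant at its lowest located minimum, by 0.6 kcal/mol, which counts as about the same. For the second, going from B3LYP-D3(BJ)/def2-SVP to ωB97X-D/6-311+G(d,p)//B3LYP-D3(BJ)/def2-SVP, in electronic energy in the gas phase, lowers the barrier, counted from the reactant at its lowest located minimum, by 1.5 kcal/mol. And for the last name on our list, going from B3LYP-D3(BJ)/def2-SVP to ωB97M-V/def2-TZVP//B3LYP-D3(BJ)/def2-SVP, in electronic energy in the gas phase, lowers the barrier, counted from the reactant at its lowest located minimum, by 1.7 kcal/mol.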